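`C[CH2:6][CH2:1][N:8](N)[CH:9]=[CH2:2]`

Study notes, reading the drawing. N8 carries three groups: an amino group, a vinyl group attached through C9 with C2 as its terminal carbon, and a propyl chain attached through C1. Next to C1 sits C6, which bears a methyl group and H6. The reaction as drawn: `C[CH2:6][CH2:1][N:8](N)[CH:9]=[CH2:2]>>C[CH:6]=[CH2:1].N/[N:8]=[CH:9]/[CH3:2]`.

One molecule gives two. H6 moves from C6 to C2: C2-H6 forms and H6-C6 breaks. N8-C1 breaks in the same step. C6-C1 rises to a double bond, C9-N8 rises to a double bond, and C2-C9 drops to a single bond. The reacting atoms form a ring of six atoms at the transition state.

The forecaster pictured all these changes as one cyclic reorganisation, so it expected a single transition state and a smooth path in one stage. The forecaster reasoned that the amino group on N8 would donate electron density through N8 into the vinyl group. That donation should make C2 more basic and should weaken N8-C1. The forecaster argued that this push should bring the barrier below the range of purely hydrocarbon cleavages of this type. The hydrogen should move in advance of the heavy atoms, so the forecaster expected C2-H6 to change before N8-C1. The transition state should be central since the bonds made and broken should be of comparable strength.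

Now the path and its energies. The level is B3LYP-D3(BJ)/def2-SVP in the gas phase and the energies are given in electronic energy, unless something else is named; a barrier is counted from the minimum at the reactant end of the path. Charges are IAO charges and bond orders are Wiberg bond orders in the IAO basis. The bonds to watch along it are C2-H6, H6-C6 and N8-C1. 49% into the stretch of the path in which the bonds change, the electronic energy at B3LYP-D3(BJ)/def2-SVP in the gas phase stands at 48.2 kcal/mol above the minimum at the reactant end of the path; C2-H6 is 1.62 Å long (bond order 0.21), H6-C6 is 1.17 Å long (0.69), N8-C1 is 2.04 Å long (0.56).

Where does the transition state lie? The transition state comes at 57% of the stretch of the path in which the bonds change. The blind forecast that the transition state would be central holds: judged by how far the bond changes have come, the transition state is central.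

The climb to the saddle point comes out as a barrier in electronic energy above the minimum at the reactant end of the path at B3LYP-D3(BJ)/def2-SVP in the gas phase that comes to 50.0 kcal/mol. Beside it stands a barrier in electronic energy above the minimum at the reactant end of the path at ωB97M-V/def2-TZVP//B3LYP-D3(BJ)/def2-SVP in the gas phase that comes to 54.4 kcal/mol. The blind forecast of 34.0 kcal/mol for the barrier in electronic energy above the minimum at the reactant end of the path at B3LYP-D3(BJ)/def2-SVP in the gas phase was 16.0 kcal/mol too low.

The three bonds one at a time: C2-H6 reaches half of its change at 59% of the stretch of the path in which the bonds change; H6-C6 reaches half of its change at 58% of that stretch; N8-C1 reaches half of its change at 53% of that stretch. On the sequence: the blind forecast that C2-H6 would change before N8-C1 along the path has the numbers leaning against it: they put N8-C1 ahead, though not by enough on every measure for a firm call. The forecast that the path would run in one stage holds: along the path the bonds change in one stage.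

Same three bonds again, C2-H6, H6-C6 and N8-C1, near the close of the stretch. 99% into the stretch of the path in which the bonds change, the electronic energy at B3LYP-D3(BJ)/def2-SVP in the gas phase stands at 24.9 kcal/mol above the minimum at the reactant end of the path; C2-H6 is 1.11 Å long (bond order 0.90), H6-C6 is 2.01 Å long (0.04), N8-C1 is 2.37 Å long (0.07). At 99% of that stretch the path is not yet at its end: the energy there lies 17.2 kcal/mol above the minimum at the product end of the path. The step has a reaction energy of 7.7 kcal/mol in electronic energy between the minima at the two ends of the path at B3LYP-D3(BJ)/def2-SVP in the gas phase.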